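`c1cncc([C@H:2]2[N:7]=[CH:6][CH2:9]2)c1`

How long is C9-C2 at the top of the climb that opens the ring? The step as drawn is `c1cncc([C@H:2]2[N:7]=[CH:6][CH2:9]2)c1>>c1cncc(/[CH:2]=[N:7]/[CH:6]=[CH2:9])c1`. As drawn, from left to right, this step is a four-electron ring opening of a 1-azetine.

Start on the left. The reactant holds a four-membered ring with one nitrogen in it. Going round that ring, C2 is bonded to N7, N7 is double-bonded to C6, C6 is bonded to the methylene carbon C9, and C9 closes back onto C2. C2 carries a hydrogen and the pyridine ring, and it is the stereocentre of the molecule. On the right stands an open chain, with the pyridine ring on C2, a double bond from C2 to N7, a single bond from N7 to C6, and a double bond from C6 to the methylene end C9.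

Reading across, C9-C2 breaks, C6-N7 drops to a single bond, and both C9-C6 and N7-C2 rise to double bonds. All four changes lie in the ring, and the pyridine ring stays as drawn. Three questions are open. How far has each of these bonds come at the saddle point? Does either end of the breaking bond take up charge? And what does the whole change cost?

The optimised structures have C9-C2 measuring 1.57 Å at the reactant end of the path and C9-C2 measuring 2.09 Å at the transition state. The charges are IAO charges and the bond orders are of Wiberg's kind, in the IAO basis, at B3LYP-D3(BJ)/def2-SVP. The saddle point shows C9-C2 with a bond order of 0.57 at the transition state, across the ring from C6-N7 with a bond order of 1.63. The remaining pair of ring bonds appears as C9-C6 with a bond order of 1.31 and N7-C2 with a bond order of 1.26. C9-C2 has made 44% of its change in bond order. This is a central transition state. The path has a single stage.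

Now the two ends of the breaking bond. The methylene end carries -0.29 e on C9 at the reactant end of the path and -0.35 e on C9 at the transition state. The carbon bearing the pyridine ring carries 0.01 e on C2 at the reactant end of the path and 0.03 e on C2 at the transition state.

What remains is the cost. Barriers are counted from the minimum at the reactant end of the path; unless something else is named they are given in electronic energy, in the gas phase, at ωB97M-V/def2-TZVP//B3LYP-D3(BJ)/def2-SVP. The step has to pass a barrier in electronic energy above the minimum at the reactant end of the path at ωB97M-V/def2-TZVP//B3LYP-D3(BJ)/def2-SVP in the gas phase that comes to 30.0 kcal/mol. And where does the open chain end up? The step closes with a reaction energy of -7.6 kcal/mol in electronic energy between the minima at the two ends of the path at ωB97M-V/def2-TZVP//B3LYP-D3(BJ)/def2-SVP in the gas phase.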